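A ring of six reacting atoms stands at the saddle point of this step, `CC(=O)O/[CH:3]=[CH:1]\[CH:6]=[CH2:4].CCOC(=O)[C:7]#[CH:2]>>CCOC(=O)[C:7]1=[CH:2][C@@H:3](OC(C)=O)[CH:1]=[CH:6][CH2:4]1`, and it runs C3, C1, C6, C4, C7, C2. What can be read from the drawing before any energy is asked for? The ester group stands on C7 and the acetate group on C3. Two bonds form, C4-C7 and C3-C2. In the drawing, C6-C1 rises to a double bond, while C4-C6 and C1-C3 drop to single bonds, and C7-C2 goes from a triple bond to a double bond. The step drawn here, read from left to right, is a Diels-Alder reaction with an alkyne as the dienophile. Turning an acyl group about its bond to the alkyne carbon can give more than one saddle point, and only one of them is given here, so its barrier is not shown to be the lowest; in a check of twelve reactions of ester and ketone alkynes (b3lyp-d3bj with def2-svp, three starts each, one group turned) two or three were found, the next about as high as the lowest on ten.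

The saddle point and the minima on both sides were optimised at B3LYP-D3(BJ)/def2-SVP, and every other level here is a single point on those structures. Two questions are open. How high is this saddle point, and how far does that height differ from one level to another? Unless something else is named, an energy here is an electronic energy at B3LYP-D3(BJ)/def2-SVP in the gas phase and a barrier is counted from the separated molecules. On those terms the step has a barrier of 15.0 kcal/mol at B3LYP-D3(BJ)/def2-SVP in the gas phase, in electronic energy, above the separated molecules. Between the two sides stands a -70.7 kcal/mol reaction energy at B3LYP-D3(BJ)/def2-SVP in the gas phase, in electronic energy, between the separate, relaxed molecules of the two sides.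

Does the number stay put when only the basis set is changed? The calculation gives a barrier of 18.7 kcal/mol at B3LYP-D3(BJ)/def2-TZVP//B3LYP-D3(BJ)/def2-SVP in the gas phase, in electronic energy, above the separated molecules. Beside it stands a -63.4 kcal/mol reaction energy at B3LYP-D3(BJ)/def2-TZVP//B3LYP-D3(BJ)/def2-SVP in the gas phase, in electronic energy, between the separate, relaxed molecules of the two sides. Going from B3LYP-D3(BJ)/def2-SVP to B3LYP-D3(BJ)/def2-TZVP//B3LYP-D3(BJ)/def2-SVP, in electronic energy in the gas phase, raises the barrier, counted from the separated molecules, by 3.7 kcal/mol.

What of a different basis set again, on a level without the dispersion term? There the step has a barrier of 24.8 kcal/mol at B3LYP/6-31G(d)//B3LYP-D3(BJ)/def2-SVP in the gas phase, in electronic energy, above the separated molecules, with a -63.9 kcal/mol reaction energy at B3LYP/6-31G(d)//B3LYP-D3(BJ)/def2-SVP in the gas phase, in electronic energy, between the separate, relaxed molecules of the two sides. Going from B3LYP-D3(BJ)/def2-SVP to B3LYP/6-31G(d)//B3LYP-D3(BJ)/def2-SVP, in electronic energy in the gas phase, raises the barrier, counted from the separated molecules, by 9.8 kcal/mol.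

Does a change of functional on the geometry's own basis set alter the answer? The saddle point now comes with a barrier of 13.5 kcal/mol at PBE0-D3(BJ)/def2-SVP//B3LYP-D3(BJ)/def2-SVP in the gas phase, in electronic energy, above the separated molecules, and the two sides with a -80.4 kcal/mol reaction energy at PBE0-D3(BJ)/def2-SVP//B3LYP-D3(BJ)/def2-SVP in the gas phase, in electronic energy, between the separate, relaxed molecules of the two sides. Going from B3LYP-D3(BJ)/def2-SVP to PBE0-D3(BJ)/def2-SVP//B3LYP-D3(BJ)/def2-SVP, in electronic energy in the gas phase, lowers the barrier, counted from the separated molecules, by 1.5 kcal/mol.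

And that same functional on the second basis set? Now the step shows a barrier of 16.3 kcal/mol at PBE0-D3(BJ)/def2-TZVP//B3LYP-D3(BJ)/def2-SVP in the gas phase, in electronic energy, above the separated molecules, alongside a -74.2 kcal/mol reaction energy at PBE0-D3(BJ)/def2-TZVP//B3LYP-D3(BJ)/def2-SVP in the gas phase, in electronic energy, between the separate, relaxed molecules of the two sides. Going from B3LYP-D3(BJ)/def2-SVP to PBE0-D3(BJ)/def2-TZVP//B3LYP-D3(BJ)/def2-SVP, in electronic energy in the gas phase, raises the barrier, counted from the separated molecules, by 1.3 kcal/mol.

One functional remains to be asked, again on that second basis set. Its answer is a barrier of 21.0 kcal/mol at M06-2X/def2-TZVP//B3LYP-D3(BJ)/def2-SVP in the gas phase, in electronic energy, above the separated molecules, next to a -66.8 kcal/mol reaction energy at M06-2X/def2-TZVP//B3LYP-D3(BJ)/def2-SVP in the gas phase, in electronic energy, between the separate, relaxed molecules of the two sides. Going from B3LYP-D3(BJ)/def2-SVP to M06-2X/def2-TZVP//B3LYP-D3(BJ)/def2-SVP, in electronic energy in the gas phase, raises the barrier, counted from the separated molecules, by 6.0 kcal/mol.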